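Which groups sit on the reacting atoms? In the reactant `C[O:5][NH:9][C@H:4](C)[O:2]C` the carbon C4 bears a methyl group, a hydrogen, the methoxy oxygen O2 and the nitrogen N9. N9 in turn bears one hydrogen and the methoxy oxygen O5. The two reacting oxygens thus stand on neighbouring atoms, one on each side of the carbon-nitrogen bond, and each carries a methyl group.

Which bonds have to change? In the product `C[O:5][C@H:4](C)[NH:9][O:2]C` the two methoxy groups have changed places. C4-O2 breaks and N9-O5 breaks, while N9-O2 forms and C4-O5 forms. The carbon-nitrogen bond is drawn single on both sides. The four reacting atoms C4, N9, O2 and O5 make a ring of four atoms at the transition state. Reactant and product have the same constitution and differ in the drawn configuration at C4.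

What would one expect from the structures alone? The forecaster reasoned that C4 and N9 would each have to keep two oxygens partly bonded within the small ring, and it expected poor overlap for the migrating oxygens and a costly exchange. The forecaster thought that the lone pair on N9 could feed into C4 as the bond to O2 loosens, and that the methyl group on C4 would help the carbon bear positive character. The forecaster argued that the nitrogen should get no such help from its neighbour when its own methoxy group departs. It therefore expected C4-O2 to be the longer of the two breaking bonds at the saddle point and the one further along, with N9-O5 remaining shorter. The help at carbon, the forecaster judged, would take something off the cost of the exchange.

How long are the four bonds at the saddle point? The calculation gives 1.95 Å for N9-O2 and 1.95 Å for C4-O5 and 1.95 Å for N9-O5 and 1.92 Å for C4-O2 at the transition state. On the breaking bond at nitrogen: the forecast of 1.85 Å for N9-O5 is 0.10 Å shorter than the calculated value and counts as a hit. On the breaking bond at carbon: the forecast of 2.05 Å for C4-O2 is 0.13 Å longer than the calculated value and counts as a hit.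

How far has each bond come? A word on the measures: the bond orders are of Wiberg's kind, in the IAO basis and the charges are IAO charges, at B3LYP-D3(BJ)/def2-SVP on the data set's geometries. For the two breaking bonds the calculation finds that C4-O2 has made 64% of its change in bond order at the transition state, and N9-O5 has made 60% of its change in bond order. For the two forming bonds, N9-O2 has made 39% of its change in bond order, and C4-O5 has made 33% of its change in bond order. At carbon, where one oxygen replaces the other, C4-O2 is further along than C4-O5 at the transition state. On the two breaking bonds set against each other: the blind forecast that C4-O2 would be further along than N9-O5 at the transition state stays open: the calculation does not settle it.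

Where does the charge sit in the ring? The calculation gives a charge of 0.25 e on C4 at the transition state and a charge of -0.20 e on N9. The two oxygens carry a charge of -0.46 e on O2 and a charge of -0.46 e on O5.

Which side does the saddle point look like? Here on average the four forming and breaking bonds stand at 49% of their change in bond order, and the saddle point is central. The four changes show a synchronicity of 0.83 at the transition state.

How high is the barrier? On the energies: what follows is electronic energy at B3LYP-D3/TZVP in the gas phase wherever nothing else is named, with each barrier counted from the reactant as the data set optimised it on its own. Bond orders and charges are ours, at B3LYP-D3(BJ)/def2-SVP on the geometries of the RGD1 data set; the energies are that set's own, at B3LYP-D3/TZVP; the set assigned the saddle point to this reaction with a trained classifier, and it reports no path followed from it at a DFT level. The calculation gives a 73.1 kcal/mol barrier in electronic energy at B3LYP-D3/TZVP in the gas phase (above the reactant as the data set optimised it on its own). On this height: the blind forecast of 48.0 kcal/mol for the barrier in electronic energy at B3LYP-D3/TZVP in the gas phase (above the reactant as the data set optimised it on its own) lies 25.1 kcal/mol under the calculated value.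

How do the two sides compare? The calculation gives a reaction energy of 0.0 kcal/mol in electronic energy at B3LYP-D3/TZVP in the gas phase (between the molecules of the two sides, each as the data set optimised it on its own). For the way back it gives a reverse barrier in electronic energy at B3LYP-D3/TZVP in the gas phase (above the product as the data set optimised it on its own) that comes to 73.1 kcal/mol.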